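`COc1ccc(/[C:9]([CH3:7])=[CH:3]/[CH:5]=[O:4])cc1>>COc1ccc([C:9](=[CH2:7])/[CH:3]=[CH:5]\[OH:4])cc1`

`CC/[C:9]([CH3:7])=[CH:3]/[CH:5]=[O:4]>>CC[C:9](=[CH2:7])/[CH:3]=[CH:5]\[OH:4]`

Read from left to right, both reactions drawn here are of one class: each is a [1,5] sigmatropic shift of hydrogen from a methyl group, cis to the carbonyl group, to the oxygen of an enone or enal, giving a dienol.

The single change between the two structures is the group on C9: the 4-methoxyphenyl member carries a benzene ring there, with a methoxy group para to C9, and the ethyl member carries an ethyl group. Everything else in the two reactants is the same. Each reactant is an enal: C5 is the aldehyde carbon, double-bonded to O4 and joined to C3, and C3 is double-bonded to C9. C9 also bears the methyl carbon C7, which holds the migrating hydrogen H7. In both reactions H7 passes from carbon to oxygen: the C7-H7 bond breaks and the H7-O4 bond forms. The chain between these two atoms rearranges in the same step: C7-C9 rises to a double bond, C9-C3 drops to a single bond, C3-C5 rises to a double bond, and C5-O4 drops to a single bond. The varied group stands directly on C9, next to C7, the carbon that gives up H7; C9 is itself part of the reacting chain, with two of its bonds changing order. Each product carries a hydroxyl group on C5 and a methylene end at C7, and keeps the varied group on C9.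

The two barriers have the same kind of zero: the reactant at its lowest located minimum; a gap is called only where it is larger than 1.0 kcal/mol; electronic energy and the gas phase apply to every barrier here; one set of geometries, from B3LYP-D3(BJ)/def2-SVP, serves both levels.

At M06-2X/def2-TZVP the calculation gives 27.4 kcal/mol for the 4-methoxyphenyl member and 29.9 kcal/mol for the ethyl member: the 4-methoxyphenyl member has the lower barrier, by 2.5 kcal/mol.

For the 4-methoxyphenyl member the barrier at ωB97M-V/def2-TZVP is 27.8 kcal/mol, for the ethyl member it is 30.2 kcal/mol: the 4-methoxyphenyl member has the lower barrier, by 2.4 kcal/mol.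

The change from M06-2X/def2-TZVP to ωB97M-V/def2-TZVP moves the 4-methoxyphenyl member's barrier by +0.4 kcal/mol and the ethyl member's by +0.3 kcal/mol: the gap (the ethyl member's barrier less the 4-methoxyphenyl member's) goes from +2.5 kcal/mol to +2.4 kcal/mol and so moves by 0.1 kcal/mol.

Across 93 counted pairs of 86 reactions in this class, the sizes of the moves have these medians: 0.5 kcal/mol for a barrier, 0.2 kcal/mol for a gap; for eight of ten gaps the move is 0.3 kcal/mol or less; the order that is called at M06-2X/def2-TZVP, in 34 pairs, stands at ωB97M-V/def2-TZVP in 30, is turned round in none and is too close to call in 4; this pair is among those counted.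

When a further pair of the class is taken up, the gap at M06-2X/def2-TZVP carries over to ωB97M-V/def2-TZVP as it is, within 0.3 kcal/mol in eight cases of ten; a single barrier is another matter: its median move, 0.5 kcal/mol, is at least twice the gap's, 0.2 kcal/mol; these numbers are on the change of level alone, not on how true either level is.

Here the gap moves by 0.1 kcal/mol, which is within the allowance of 0.3 kcal/mol; the pair's order holds: the 4-methoxyphenyl member has the lower barrier at M06-2X/def2-TZVP and at ωB97M-V/def2-TZVP.

How often such an estimate holds was counted on some computed cases of the class; for further cases it may hold less often.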